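`C[CH2:8][OH:5].CC(C)(CC#N)[CH:6]=[O:3]>>C[CH:8]=[O:5].CC(C)(CC#N)[CH2:6][OH:3]`

`C[CH2:8][OH:5].COCC(C)(C)[CH:6]=[O:3]>>C[CH:8]=[O:5].COCC(C)(C)[CH2:6][OH:3]`

One class holds both reactions shown: taken from left to right as drawn, either one is an uncatalysed transfer of two hydrogens from an alcohol to a carbonyl group.

A single group separates the two structures: the cyanomethyl member carries a cyanomethyl group where the methoxymethyl member carries a methoxymethyl group. On the left-hand side of each reaction stand ethanol and an aldehyde whose carbonyl carbon C6 bears the oxygen O3 and is joined to a quaternary carbon. On the right-hand side stand acetaldehyde and a primary alcohol, with C6 as its hydroxyl-bearing carbon. The bond changes are the same in both members. The right-hand side has two bonds that the left-hand side lacks: H8-C6 forms at the carbonyl carbon of the aldehyde, and H5-O3 forms at its oxygen. Two bonds of the left-hand side are gone: H8-C8 breaks at the oxygen-bearing carbon of ethanol, and O5-H5 breaks at its hydroxyl group. C6-O3 drops to a single bond, and C8-O5 rises to a double bond. The changed group stands further off from these atoms, on the quaternary carbon next to C6, with its methylene carbon two bonds from C6. It holds this place in the aldehyde on the left-hand side and in the alcohol on the right-hand side.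

A reaction energy is, for both members, the difference between the separate, relaxed molecules of the two sides, left-hand side subtracted from right-hand side; a difference of 1.0 kcal/mol or less is too close to call; above that, the lower reaction energy is the more negative or less positive one; what is compared throughout is the electronic reaction energy in the gas phase; the same structures, those optimised at B3LYP-D3(BJ)/def2-SVP, are used at both levels.

At M06-2X/def2-TZVP the reaction energy of the cyanomethyl member is -1.4 kcal/mol and that of the methoxymethyl member -2.6 kcal/mol; the two differ by 1.2 kcal/mol, with the methoxymethyl member the lower.

The cyanomethyl member's reaction energy at ωB97M-V/def2-TZVP amounts to -1.5 kcal/mol, the methoxymethyl member's to -2.8 kcal/mol: the methoxymethyl member is lower in reaction energy by 1.3 kcal/mol.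

The difference, the methoxymethyl member's reaction energy less the cyanomethyl member's, is what a formal exchange would cost or give: the methoxymethyl member's reaction forwards together with the cyanomethyl member's backwards.

The cyanomethyl member's reaction energy shifts by -0.1 kcal/mol between M06-2X/def2-TZVP and ωB97M-V/def2-TZVP; the methoxymethyl member's shifts by -0.2 kcal/mol: the difference goes from -1.2 kcal/mol to -1.3 kcal/mol, a change of 0.1 kcal/mol.

Within the class (249 counted pairs from 225 reactions), signs aside, the median is 0.2 kcal/mol for a reaction energy's shift and 0.2 kcal/mol for a difference's change, and 0.4 kcal/mol bounds the change in eight pairs out of ten; of 154 pairs with a lower member at M06-2X/def2-TZVP, that member is still the lower at ωB97M-V/def2-TZVP in 150, the other one in none, and the call is too close in 4; that count includes this pair.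

For a pair of the class that was not counted, take the difference as it stands at M06-2X/def2-TZVP and use that value at ωB97M-V/def2-TZVP: eight pairs out of ten stay within 0.4 kcal/mol; the lower member stays the lower in 150 of 154 pairs that can be ranked; in this class one reaction energy alone shifts no more than a difference changes: 0.2 kcal/mol against 0.2 kcal/mol in the median; whether either level is right in itself, these counts do not say.

Carried over unchanged, this pair's difference would be off by 0.1 kcal/mol, within the 0.4 kcal/mol allowed; at M06-2X/def2-TZVP as at ωB97M-V/def2-TZVP, the lower reaction energy belongs to the methoxymethyl member.

How often such an estimate holds was counted on some computed cases of the class; for further cases it may hold less often.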